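Bonds to account for in `CC(C)(c1ccccc1F)[C:6]#[CH:8].C[S:3][OH:9]>>CC(C)(c1ccccc1F)/[CH:6]=[CH:8]/[S@@:3](C)=[O:9]`: C6-H9 and C8-S3 form, O9-H9 breaks. The step drawn here, read from left to right, is a syn addition of a sulfenic acid to an alkyne over five centres, giving the vinyl sulfoxide.

The partners, read off the drawing. `[CH:8]#[C:6]C(C)(C)c1ccccc1F` carries the triple bond between C6 and C8. C8 is the terminal carbon and keeps its own hydrogen. C6 is joined to a quaternary carbon with two methyl groups and a benzene ring, and that ring has a fluorine on the carbon next to the point of attachment. `C[S:3][OH:9]` is small: S3 holds a methyl group and O9, and O9 holds H9. On the other side, `C[S@@:3](=[O:9])/[CH:8]=[CH:6]/C(C)(C)c1ccccc1F` has S3 on C8, C6-C8 now a double bond, the methyl group still on S3, and O9 double-bonded to S3. The former H9 is now on C6. So each end of the triple bond takes one new partner: C6 takes H9, C8 takes S3. O9 stays on S3 throughout and gives up H9.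

Conventions, for when I reread this: barriers are counted from the complex of the two partners; unless something else is named they are given in electronic energy, in the gas phase, at B3LYP-D3(BJ)/def2-SVP. The bond orders are of Wiberg's kind, in the IAO basis and the charges are IAO charges.

Now the path, from the reactant end. The atoms to watch are H9, still bonded to O9, and the pair S3 and C8, which has to join. 1% into the stretch of the path in which the bonds change, the electronic energy at B3LYP-D3(BJ)/def2-SVP in the gas phase stands at 8.1 kcal/mol above the complex of the two partners; C6-H9 is 1.96 Å long (bond order 0.06), C8-S3 is 2.82 Å long (0.07), O9-H9 is 0.99 Å long (0.79).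

Where on the path does the transition state lie? The transition state comes at 48% of the stretch of the path in which the bonds change. And what do C6-H9, C8-S3 and O9-H9 look like there? 48% into the stretch of the path in which the bonds change, the electronic energy at B3LYP-D3(BJ)/def2-SVP in the gas phase stands at 18.2 kcal/mol above the complex of the two partners; C6-H9 is 1.46 Å long (bond order 0.35), C8-S3 is 2.35 Å long (0.41), O9-H9 is 1.16 Å long (0.52). The calculation finds an 18.2 kcal/mol barrier in electronic energy above the complex of the two partners at B3LYP-D3(BJ)/def2-SVP in the gas phase. Beside it stands a 21.5 kcal/mol barrier in electronic energy above the complex of the two partners at ωB97M-V/def2-TZVP//B3LYP-D3(BJ)/def2-SVP in the gas phase.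

How far have the three bonds come at the transition state? Early or late is judged here by the bond orders: on average the three forming and breaking bonds have come 40% of their way at the transition state (early under 40%, late over 60%), which makes it central; the place on the way, in per cent of the stretch, is a second measure. Of O9-H9 and C6-H9, which one has come further at that point? O9-H9 and C6-H9 are about equally far along at the transition state.

Do O9-H9 and C6-H9 change together or one after the other? Along the path O9-H9 and C6-H9 change together. And where along the stretch does each of the three bonds reach the midpoint of its change? C6-H9 reaches half of its change at 51% of the stretch of the path in which the bonds change, C8-S3 reaches half of its change at 49% of that stretch, and O9-H9 reaches half of its change at 50% of that stretch. The path runs in one stage.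

Back to the same atoms for the next look: H9 between O9 and C6, and S3 on C8. 100% into the stretch of the path in which the bonds change, the electronic energy at B3LYP-D3(BJ)/def2-SVP in the gas phase stands at 8.1 kcal/mol below the complex of the two partners; C6-H9 is 1.10 Å long (bond order 0.86), C8-S3 is 1.88 Å long (0.83), O9-H9 is 1.88 Å long (0.06).

From the point at 100% of that stretch the energy has 8.3 kcal/mol yet to fall to the minimum at the product end of the path. For the whole path the calculation gives a -16.4 kcal/mol reaction energy in electronic energy between the minima at the two ends of the path at B3LYP-D3(BJ)/def2-SVP in the gas phase. A basis as small as def2-SVP describes oxidised sulfur poorly. On the same geometries the more reliable ωB97M-V/def2-TZVP gives this step a reaction energy of -24.2 kcal/mol.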